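`C[N+:7](=[CH2:1])[N-:3]C(=O)C(F)(F)F.c1cncc([C:6]#[CH:4])c1`

Notes to self on this one. Two bonds have to be made here, C1-C6 and N3-C4, in `C[N+:7](=[CH2:1])[N-:3]C(=O)C(F)(F)F.c1cncc([C:6]#[CH:4])c1>>C[N:7]1[CH2:1][C:6](c2cccnc2)=[CH:4][N:3]1C(=O)C(F)(F)F`.

C1 is the methylene carbon on N7, which also bears a methyl group and the formal positive charge. N3 holds the formal negative charge and the trifluoroacetyl group. On the other partner, C6 bears the pyridine ring and C4 is the terminal alkyne carbon. C1-N7 drops to a single bond, and C6-C4, triple as drawn, ends up double. N7, C1, C6, C4 and N3 then make up a five-membered ring in the product, with N3 and N7 still bonded to each other.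

As drawn, from left to right, this step is a 1,3-dipolar cycloaddition of an azomethine imine to an alkyne.

The saddle point and the minima on both sides were optimised at B3LYP-D3(BJ)/def2-SVP in the gas phase. Every other level here is a single point on those geometries. Which way does each of the other levels shift the barrier, and by how much? How high is the barrier at each of them? And what is the reaction energy at each?

Convention for these notes: unless something else is named, barriers are counted from the separated molecules and given in electronic energy, in the gas phase, at B3LYP-D3(BJ)/def2-SVP.

Shifts go down on the page in a fixed order. Other basis sets with the same functional come up front.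

With B3LYP-D3(BJ)/def2-SVP as the reference, B3LYP-D3(BJ)/6-31G(d)//B3LYP-D3(BJ)/def2-SVP gives a barrier, counted from the separated molecules, that is 1.4 kcal/mol lower, in electronic energy in the gas phase. Now the second basis set: with B3LYP-D3(BJ)/def2-SVP as the reference, B3LYP-D3(BJ)/def2-TZVP//B3LYP-D3(BJ)/def2-SVP gives a barrier, counted from the separated molecules, that is 3.8 kcal/mol higher, in electronic energy in the gas phase.

Then come the three levels with other functionals. Taking the one with the small basis set, with B3LYP-D3(BJ)/def2-SVP as the reference, M06-2X/6-31G(d)//B3LYP-D3(BJ)/def2-SVP gives a barrier, counted from the separated molecules, that is 1.6 kcal/mol higher, in electronic energy in the gas phase. Next in line, with B3LYP-D3(BJ)/def2-SVP as the reference, PBE0-D3(BJ)/def2-TZVP//B3LYP-D3(BJ)/def2-SVP gives a barrier, counted from the separated molecules, that is 1.7 kcal/mol higher, in electronic energy in the gas phase. The remaining level closes the series: with B3LYP-D3(BJ)/def2-SVP as the reference, ωB97M-V/def2-TZVP//B3LYP-D3(BJ)/def2-SVP gives a barrier, counted from the separated molecules, that is 4.1 kcal/mol higher, in electronic energy in the gas phase.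

Now the barriers themselves, in that same order of levels. In the calculation, level after level on the same structures (the saddle point and the minima on both sides, from B3LYP-D3(BJ)/def2-SVP), the barrier in electronic energy above the separated molecules in the gas phase reads 7.4 kcal/mol at B3LYP-D3(BJ)/def2-SVP, 6.0 kcal/mol at B3LYP-D3(BJ)/6-31G(d), 11.2 kcal/mol at B3LYP-D3(BJ)/def2-TZVP, 9.0 kcal/mol at M06-2X/6-31G(d), 9.1 kcal/mol at PBE0-D3(BJ)/def2-TZVP and 11.5 kcal/mol at ωB97M-V/def2-TZVP.

The reaction energies get their own entry, in the same order again. Starting from the level of the optimisation, the calculation finds a reaction energy of -61.6 kcal/mol in electronic energy between the separate, relaxed molecules of the two sides at B3LYP-D3(BJ)/def2-SVP in the gas phase. Next is a reaction energy of -61.7 kcal/mol in electronic energy between the separate, relaxed molecules of the two sides at B3LYP-D3(BJ)/6-31G(d)//B3LYP-D3(BJ)/def2-SVP in the gas phase. The second basis set gives a reaction energy of -52.9 kcal/mol in electronic energy between the separate, relaxed molecules of the two sides at B3LYP-D3(BJ)/def2-TZVP//B3LYP-D3(BJ)/def2-SVP in the gas phase. For the other functionals, the entry starts with a reaction energy of -63.1 kcal/mol in electronic energy between the separate, relaxed molecules of the two sides at M06-2X/6-31G(d)//B3LYP-D3(BJ)/def2-SVP in the gas phase. Then comes a reaction energy of -63.4 kcal/mol in electronic energy between the separate, relaxed molecules of the two sides at PBE0-D3(BJ)/def2-TZVP//B3LYP-D3(BJ)/def2-SVP in the gas phase. The series closes with a reaction energy of -58.4 kcal/mol in electronic energy between the separate, relaxed molecules of the two sides at ωB97M-V/def2-TZVP//B3LYP-D3(BJ)/def2-SVP in the gas phase.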